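`C[C:1]([CH3:8])=[C:9](C)[N-:5][N+:4]#[C:3]C(F)F`

H8-C3 has to form and H8-C8 has to break, and the whole job is written out in `C[C:1]([CH3:8])=[C:9](C)[N-:5][N+:4]#[C:3]C(F)F>>C[C:1](=[CH2:8])/[C:9](C)=[N:5]\[N:4]=[CH:3]\C(F)F`. The step drawn here, read from left to right, is a [1,6] shift of hydrogen from a methyl group, cis to the dipole on the far carbon of the vinyl group, to the nitrile carbon of an N-vinyl nitrile imine, giving an azine. This shift is one of two rival steps of this nitrile imine, and this calculation does not show it to beat the other, ring closure to a 4H-pyrazole.

As someone who makes molecules, I read the left side atom by atom. H8 is bonded to C8, a methyl carbon on C1, and C1 is double-bonded to C9. C1 carries a second methyl group, and C9 carries a methyl group and N5. N5 bears the formal minus charge and N4 the formal plus charge. N4 is drawn triple-bonded to C3, and C3 carries the difluoromethyl group. Counting along the chain from C8 through C1, C9, N5 and N4 to C3 gives six atoms, so H8 has to travel from one end of that chain to the other.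

On the right side the formal charges are gone and C3 holds the former H8. C8 is now a methylene end: C8-C1 rises to a double bond, C1-C9 drops to a single bond and C9-N5 rises to a double bond. N4-C3 is drawn double there. No atom apart from H8 changes its neighbours, and the two remaining methyl groups and the difluoromethyl group stay where they were.

What I want from the calculation is plain: what this move costs, and where the top of the climb lies.

Now for the path. Unless something else is named, an energy here is an electronic energy at B3LYP-D3(BJ)/def2-SVP in the gas phase and a barrier is counted from the minimum at the reactant end of the path. By bond order is meant the Wiberg bond order in the IAO basis, by charge the IAO charge.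

Look at H8 and its two carbons, C8 and C3. 5% of the way along the stretch of the path in which the bonds change, the electronic energy at B3LYP-D3(BJ)/def2-SVP in the gas phase lies 9.6 kcal/mol above the minimum at the reactant end of the path; H8-C3 measures 1.98 Å (bond order 0.06), H8-C8 measures 1.11 Å (0.89).

How high is the pass that H8 has to cross on its way to C3? The step has a barrier that comes to 18.3 kcal/mol in electronic energy above the minimum at the reactant end of the path at B3LYP-D3(BJ)/def2-SVP in the gas phase. Beside that stands a barrier that comes to 21.9 kcal/mol in electronic energy above the minimum at the reactant end of the path at ωB97M-V/def2-TZVP//B3LYP-D3(BJ)/def2-SVP in the gas phase.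

Where does the transition state lie? The transition state is reached at 50% of the stretch of the path in which the bonds change. And how far have the bond changes come there? Judged by how far the bond changes have come at the transition state, 44% on average (under 40% early, over 60% late), the transition state is central; the per cent of the stretch says where it lies on the way, which is another measure. The path runs in one stage.

Back to H8 and the same two carbons, C3 and C8. 97% of the way along the stretch of the path in which the bonds change, the electronic energy at B3LYP-D3(BJ)/def2-SVP in the gas phase lies 1.6 kcal/mol above the minimum at the reactant end of the path; H8-C3 measures 1.10 Å (bond order 0.86), H8-C8 measures 2.00 Å (0.04). The point at 97% of that stretch is not the path's end: its energy stands 29.3 kcal/mol above the minimum at the product end of the path. The full path has a reaction energy of -27.7 kcal/mol in electronic energy between the minima at the two ends of the path at B3LYP-D3(BJ)/def2-SVP in the gas phase.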